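Student: In `CCOC(=O)[C:1]#[N+:2][S-:3].Fc1cc(F)cc([C:4]#[N:9])c1>>CCOC(=O)[c:1]1[n:2][s:3][c:4](-c2cc(F)cc(F)c2)[n:9]1`, what has to happen between the two molecules, and what barrier does the step have?

Tutor: Two bonds have to be made, C1-N9 and S3-C4, and none has to be broken outright. The step drawn here, read from left to right, is a 1,3-dipolar cycloaddition of a nitrile sulfide to a cyano group. Take the two molecules in turn. The left-hand molecule holds a chain of three reacting atoms: C1, N2 and S3. C1 carries an ethyl ester group through the carbonyl carbon and is joined to N2 by a triple bond. N2 bears a formal positive charge, and S3, the end of the chain, bears a formal negative charge. The right-hand molecule is a benzene ring that carries the cyano group, with C4 attached to the ring and N9 as the terminal nitrogen, the two joined by a triple bond. Two fluorine atoms stand on the same benzene ring, each meta to the cyano group. The labels pair the ends of the two molecules: the carbon end of the chain, C1, bonds to the nitrogen of the cyano group, N9, and the sulfur end, S3, bonds to the carbon of the cyano group, C4. C1-N2 and N9-C4 give up their triple-bond character and become ring bonds. What is new in the product is a five-membered ring of C1, N2, S3, C4 and N9 that has no formal charges, with the ester group on C1 and the difluorophenyl ring on C4.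

One level throughout, B3LYP-D3(BJ)/def2-SVP, geometries and harmonic frequencies included; 298.15 K, ideal gases at 1 atm each; in this class two molecules meet at the saddle point; each barrier is taken from the separated molecules. From electronic to Gibbs free energy a barrier adds three changes: zero-point energy, thermal enthalpy, and entropy times minus the temperature. This step has an electronic barrier of 4.6 kcal/mol; in free energy it stands at 16.6 kcal/mol: a correction of +12.0 kcal/mol. The entropy term alone comes to +11.7 kcal/mol: at the saddle point two molecules move as one unit, and free motion has turned into vibration. A median correction of +12.7 kcal/mol comes from 38 counted steps of the class; the range +11.8 kcal/mol to +13.9 kcal/mol covers four of five; the step told here lies inside that range. On a further step of the class add 12.7 kcal/mol to the electronic barrier and keep a margin of 1.2 kcal/mol: that held in at least four of five counted steps. Checked on this step itself: 17.3 kcal/mol from the rule, 16.6 kcal/mol from the calculation, a distance of 0.7 kcal/mol, inside the margin.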